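At the reactant end of the path nothing has changed yet, and every bond stands as drawn: `CC(=O)[N-:7][N+:8](C)=[CH2:6].CC(=O)[C:9](C)=[CH2:1]>>CC(=O)[N:7]1[N:8](C)[CH2:6][C@@:9](C)(C(C)=O)[CH2:1]1`. As drawn, from left to right, this step is a 1,3-dipolar cycloaddition of an azomethine imine to an alkene.

Take the azomethine imine `CC(=O)[N-:7][N+:8](C)=[CH2:6]` and walk along its reacting atoms. N7 carries the formal negative charge and an acetyl group. N8, its neighbour, carries the formal positive charge and a methyl group, and a double bond joins it to C6. C6 is a plain methylene end with two hydrogens on it. So this molecule brings a three-atom unit, with N7 at one end, N8 in the middle and C6 at the other end.

The alkene `CC(=O)[C:9](C)=[CH2:1]` brings two atoms. C1 is again a plain methylene end. C9, the other alkene carbon, carries two groups, a methyl group and an acetyl group, and it has no hydrogen. The carbonyl carbon of that acetyl group is bonded directly to C9, so the carbon-oxygen double bond stands right next to the alkene.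

Now pair up the ends. C6 bonds to C9, and N7 bonds to C1. C6-C9 forms between the methylene end of the azomethine imine and the substituted alkene carbon. N7-C1 forms between the nitrogen with the acetyl group and the methylene end of the alkene. Two bonds that are already there change as well: C6-N8 drops to a single bond, and C9-C1 drops to a single bond. The formal charges on N7 and N8 are gone in the product. The two nitrogens stay bonded to each other, and the acetyl and methyl groups stay on the atoms that carried them.

The product `CC(=O)[N:7]1[CH2:1][C@:9](C)(C(C)=O)[CH2:6][N:8]1C` holds a five-membered ring of two nitrogens and three carbons. Going round it from N7, one meets N8, C6, C9, C1 and then N7 again. N7 keeps its acetyl group and N8 its methyl group. C6 and C1 are now ring methylene groups. C9 is a quaternary stereocentre, bonded to C6, C1, the methyl group and the acetyl group. The transition state on this path is endo, with the carbonyl of the acetyl group on C9 s-cis to the C9-C1 double bond.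

Counted from the complex of the two partners, the energies are electronic, at B3LYP-D3(BJ)/def2-SVP in the gas phase; how far a bond has come is measured by the share made of its change in Wiberg bond order from end to end of the path. This step's barrier is 4.2 kcal/mol and its reaction energy -35.3 kcal/mol. The saddle point in numbers: C6-C9 2.45 Å (bond order 0.22) and N7-C1 2.07 Å (bond order 0.39). On the mean the two forming bonds have come 29% of their way at the saddle point; the 120 steps of its class computed alike show a median of 31%, eight of ten between 27% and 34%: this step lies inside that span. Halved at the median of their reaction energies, -37.5 kcal/mol, these steps show a median of 31% at the saddle points of the more downhill half and of 32% in the other half: within a point of each other: in this class the two halves do not part; this step is of the less downhill half. Three classes, computed alike and ordered by their median reaction energies, each with that median and, behind it, the median of how far the bonds have come at its saddle points: this step's own class, 120 steps: -37.5 kcal/mol, 31%; 32 steps of the kind a cycloreversion of a primary ozonide to a carbonyl oxide and a carbonyl compound: -10.1 kcal/mol, 54%; 71 steps of the kind a 1,3-dipolar cycloaddition of nitrous oxide to an alkene: +0.9 kcal/mol, 42%. Within 4 points of the median of this step's class: there lie eight of ten or more of its steps, and so much a next step of the class has to allow for. At the more reliable ωB97M-V/def2-TZVP the median reaction energy for the 1,3-dipolar cycloaddition of nitrous oxide to an alkene would be about -5 kcal/mol in place of +0.9 kcal/mol, so over half of the steps counted for it are downhill, not uphill.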